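In `CC(=O)[C:8](C)=[CH2:5].O=[C:7]=[O:9]>>CC(=O)[C:8]1(C)[O:9][C:7](=O)[CH2:5]1`, C8 carries a methyl group and an acetyl group and has no hydrogen, while C5, at the other end of the carbon-carbon double bond, is a bare methylene end with two hydrogens.

In this step, as in every member of its class, a carbon-carbon bond forms, a carbon-oxygen bond forms, a carbon-carbon double bond becomes a single bond and a carbon-oxygen double bond becomes a single bond; the members are steps that start from two molecules, all from a public data set and recomputed here.

In the steps of one class the same bonds change and the same ones share an atom; the members have at most 10 non-hydrogen atoms.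

One molecule is a small unsaturated ketone, in which the alkene carbon C8 stands directly on the ketone carbonyl carbon. The other is carbon dioxide: C7 is its central carbon, double-bonded to O9 and to a second oxygen that carries no label. Two bonds form in this step. The new C5-C7 bond joins the methylene end to the carbon of carbon dioxide, and the new C8-O9 bond joins the substituted alkene carbon to one of the oxygens. C8-C5 drops to a single bond, and C7-O9 drops to a single bond. At the saddle point the reacting atoms C5, C7, O9 and C8 form a ring of four atoms. The product, `CC(=O)[C:8]1(C)[CH2:5][C:7](=O)[O:9]1`, is a beta-lactone with a new four-membered ring. In it, C8 bears O9 beside its methyl and acetyl groups, C7 is the lactone carbonyl carbon, and C5 is a ring methylene between C8 and C7.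

Geometries from B3LYP-D3(BJ)/def2-SVP; on them electronic energies in the gas phase, barriers from the separated molecules.

At B3LYP/def2-SVP this step's barrier is 51.2 kcal/mol, at B3LYP-D3(BJ)/def2-SVP 46.4 kcal/mol: a move by -4.8 kcal/mol.

Of its class 193 steps are computed alike: for them that move has a median of -5.7 kcal/mol, and eight of ten lie between -7.1 kcal/mol and -4.8 kcal/mol: this step lies at the upper edge of that span.

The rule to carry over to a next step of this class computed alike: barrier at B3LYP/def2-SVP plus the class's median gives the barrier at B3LYP-D3(BJ)/def2-SVP, within 1.4 kcal/mol for eight of ten or more of the steps counted.

On this step itself the barrier at B3LYP/def2-SVP lies 4.8 kcal/mol from the one at B3LYP-D3(BJ)/def2-SVP; the median added brings it to 45.5 kcal/mol, 0.9 kcal/mol away: within the allowance.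

This step is itself among the 193 steps counted.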